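We stand at the reactant end of the path, with both partners on the board and every drawn bond still as it is: `C=C/[CH:4]=[N+:2](/C)[CH2-:6].C/[CH:7]=[CH:1]\OC(F)(F)F>>C=C[C@H:4]1[N:2](C)[CH2:6][C@H:1](OC(F)(F)F)[C@@H:7]1C`. On the left partner, C4 carries the vinyl group and a double bond to N2. N2 carries a methyl group and a formal positive charge, and C6 is a methylene end with a formal negative charge. On the alkene, C7 carries a methyl group, and C1 carries the trifluoromethoxy group through its oxygen.

The step drawn here, read from left to right, is a 1,3-dipolar cycloaddition of an azomethine ylide to an alkene.

Reading the two sides against each other, we find two bonds that form. C4-C7 joins the carbon with the vinyl group to the carbon with the methyl group. C6-C1 joins the methylene end to the carbon that bears oxygen. C7-C1 drops to a single bond, and C4-N2 drops to a single bond, while N2-C6 is drawn single on both sides. On the right, N2, C4, C7, C1 and C6 make a ring of five atoms, N2 is neutral, and C4, C7 and C1 are each drawn with a defined configuration.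

Two conventions go on the board now. Unless something else is named, barriers are counted from the complex of the two partners and given in electronic energy, in the gas phase, at B3LYP-D3(BJ)/def2-SVP. For the bonds, the bond orders are of Wiberg's kind, in the IAO basis.

Along the path the bonds change in one stage. The transition state on this path is endo, with the methyl group on C7 as the reference.

Where on the path does the transition state lie? The transition state lies at 37% of the stretch of the path in which the bonds change.

How long are C4-C7 and C6-C1 there, and where does the energy stand? 37% into the stretch of the path in which the bonds change, the electronic energy at B3LYP-D3(BJ)/def2-SVP in the gas phase stands at 9.4 kcal/mol above the complex of the two partners; C4-C7 is 2.52 Å long (bond order 0.24), C6-C1 is 2.27 Å long (0.32).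

How high is the climb to that saddle point? The calculation gives a barrier of 9.4 kcal/mol above the complex of the two partners, in electronic energy at B3LYP-D3(BJ)/def2-SVP in the gas phase. Beside it we write a barrier of 10.2 kcal/mol above the complex of the two partners, in electronic energy at ωB97M-V/def2-TZVP//B3LYP-D3(BJ)/def2-SVP in the gas phase.

How much of the bond change has happened at the transition state? Judged by how far the bond changes have come at the transition state, 28% on average (under 40% early, over 60% late), the transition state is early; the per cent of the stretch says where it lies on the way, which is another measure.

We turn again to C4 and C7, and to C6 and C1. 100% into the stretch of the path in which the bonds change, the electronic energy at B3LYP-D3(BJ)/def2-SVP in the gas phase stands at 38.6 kcal/mol below the complex of the two partners; C4-C7 is 1.71 Å long (bond order 0.90), C6-C1 is 1.57 Å long (0.96). At 100% of that stretch the path is not yet at its end: the energy there lies 13.9 kcal/mol above the minimum at the product end of the path. The whole path has a reaction energy that comes to -52.5 kcal/mol between the minima at the two ends of the path, in electronic energy at B3LYP-D3(BJ)/def2-SVP in the gas phase. On the same geometries the more reliable ωB97M-V/def2-TZVP gives this step a reaction energy of -62.8 kcal/mol.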